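Look at the two molecules before you think of any energy. The first is `C[C:6](=[N+:9]=[N-:8])c1ccccc1`: its carbon C6 carries a methyl group and a phenyl ring, and it is joined to N9, which in turn is joined to the terminal N8. As drawn, N9 bears the positive formal charge and N8 the negative one. The second is `[CH:3]#[C:7]C#N`: C7 carries the cyano group, and C3 carries only a hydrogen.

Which bonds must form? Read them off the product `C[C@:6]1(c2ccccc2)[N:9]=[N:8][CH:3]=[C:7]1C#N`. C6-C7 forms and N8-C3 forms, so a ring closes. The carbon with the methyl and phenyl groups ends up next to the carbon with the cyano group. The bond C7-C3, drawn triple in the alkyne, is drawn double in the product ring, and the bond C6-N9 drops from double to single. At the transition state the reacting atoms form a ring of five atoms.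

Now you ask: how high is the barrier? That question needs a convention. Here it is: barriers are counted from the separated molecules; unless something else is named they are given in electronic energy, in the gas phase, at ωB97M-V/def2-TZVP//B3LYP-D3(BJ)/def2-SVP. With that fixed, the saddle point has a barrier in electronic energy above the separated molecules at ωB97M-V/def2-TZVP//B3LYP-D3(BJ)/def2-SVP in the gas phase that comes to 8.8 kcal/mol.

From where else can you count? The two molecules do not have to be taken apart from each other as the starting point. For the other starting point the calculation gives a barrier in electronic energy above the complex of the two partners at ωB97M-V/def2-TZVP//B3LYP-D3(BJ)/def2-SVP in the gas phase that comes to 14.1 kcal/mol. How far apart do the two zeros lie at the level of the geometries? There, counted from the complex of the two partners the barrier in electronic energy at B3LYP-D3(BJ)/def2-SVP in the gas phase is 7.1 kcal/mol higher than counted from the separated molecules. One caution: in a basis of this size each partner borrows the other's basis functions once the two are close, which lowers the complex and the transition state by a few kcal/mol against the separated molecules (basis-set superposition).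

Next question: what does the same saddle point give when you keep the geometries and change the level? Set side by side, on the geometries optimised at B3LYP-D3(BJ)/def2-SVP, the saddle point's and those of the minima on both sides, the barrier in electronic energy above the separated molecules in the gas phase comes to 5.8 kcal/mol at B3LYP-D3(BJ)/def2-SVP, 7.8 kcal/mol at B3LYP-D3(BJ)/def2-TZVP, 9.5 kcal/mol at ωB97X-D/6-311+G(d,p), 9.0 kcal/mol at ωB97X-D/def2-SVP and 8.8 kcal/mol at ωB97M-V/def2-TZVP. You can also read each as a step away from the geometry's own level. With the functional kept, going from B3LYP-D3(BJ)/def2-SVP to B3LYP-D3(BJ)/def2-TZVP//B3LYP-D3(BJ)/def2-SVP, in electronic energy in the gas phase, raises the barrier, counted from the separated molecules, by 2.0 kcal/mol. With the basis kept, going from B3LYP-D3(BJ)/def2-SVP to ωB97X-D/def2-SVP//B3LYP-D3(BJ)/def2-SVP, in electronic energy in the gas phase, raises the barrier, counted from the separated molecules, by 3.1 kcal/mol. With both changed, going from B3LYP-D3(BJ)/def2-SVP to ωB97X-D/6-311+G(d,p)//B3LYP-D3(BJ)/def2-SVP, in electronic energy in the gas phase, raises the barrier, counted from the separated molecules, by 3.7 kcal/mol.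

And the medium? Take toluene as a continuum: going from the gas phase to a conductor-like polarizable continuum model of toluene at B3LYP-D3(BJ)/def2-SVP, in electronic energy, moves the barrier, counted from the separated molecules, by 0.4 kcal/mol, which counts as about the same, and going from the gas phase to the SMD (solvation model based on density) continuum model of toluene at B3LYP-D3(BJ)/def2-SVP, in electronic energy, moves the barrier, counted from the separated molecules, by 0.6 kcal/mol, which counts as about the same. Then take acetonitrile: going from the gas phase to a conductor-like polarizable continuum model of acetonitrile at B3LYP-D3(BJ)/def2-SVP, in electronic energy, moves the barrier, counted from the separated molecules, by 0.8 kcal/mol, which counts as about the same, and going from the gas phase to the SMD (solvation model based on density) continuum model of acetonitrile at B3LYP-D3(BJ)/def2-SVP, in electronic energy, moves the barrier, counted from the separated molecules, by 0.5 kcal/mol, which counts as about the same.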